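`COC(OC)[C@H:1](C(C)C)[C:2](=O)[N:8]=[N+:4]=[N-:7]`

Start with what sits on the reacting atoms. C1 carries a hydrogen, an isopropyl group and a carbon bearing two methoxy groups, and it is bonded to the carbonyl carbon C2. C2 also holds the azide chain, with N8 attached to it, then N4 and the terminal N7. Here is the step as drawn: `COC(OC)[C@H:1](C(C)C)[C:2](=O)[N:8]=[N+:4]=[N-:7]>>COC(OC)[C@H:1](C(C)C)[N:8]=[C:2]=O.[N:4]#[N:7]`. The step drawn here, read from left to right, is a Curtius rearrangement.

What has to change? C1-C2 breaks, C1-N8 forms and N8-N4 breaks. C2-N8 rises to a double bond, N4-N7 rises to a triple bond, and N4 and N7 leave as dinitrogen.

How high should this climb be? The forecaster pictured all three bond changes in one concerted motion. It reasoned that substituents on a migrating carbon would stabilise the positive character developing there. The forecaster expected a barrier somewhat below that of a simple unbranched acyl azide. And the energy of the whole step? The forecaster argued that the release of dinitrogen and the cumulated double bonds of the isocyanate should carry the reaction downhill.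

Now turn to the calculation. Unless something else is named, an energy here is an electronic energy at ωB97M-V/def2-TZVP on geometries from B3LYP-D3(BJ)/def2-SVP in the gas phase, and a barrier is counted from the reactant at its lowest located minimum. The calculation finds a 27.9 kcal/mol barrier in electronic energy above the reactant at its lowest located minimum at ωB97M-V/def2-TZVP//B3LYP-D3(BJ)/def2-SVP in the gas phase. The blind forecast of 27.0 kcal/mol for the barrier in electronic energy above the reactant at its lowest located minimum at ωB97M-V/def2-TZVP//B3LYP-D3(BJ)/def2-SVP in the gas phase was 0.9 kcal/mol too low, which counts as a hit.

What happens as you leave the bare electronic energy? Take the zero-point energy next, and you have a 24.9 kcal/mol barrier in electronic energy with zero-point energy above the reactant at its lowest located minimum at ωB97M-V/def2-TZVP//B3LYP-D3(BJ)/def2-SVP in the gas phase. Enthalpy comes with a 25.3 kcal/mol barrier in enthalpy above the reactant at its lowest located minimum at ωB97M-V/def2-TZVP//B3LYP-D3(BJ)/def2-SVP in the gas phase. And free energy? Here you meet a 24.2 kcal/mol barrier in free energy (harmonic, 1 atm) above the reactant at its lowest located minimum at ωB97M-V/def2-TZVP//B3LYP-D3(BJ)/def2-SVP in the gas phase. The low modes then get their own treatment, and the result is a 24.4 kcal/mol barrier in free energy (low modes after Grimme, 1 atm) above the reactant at its lowest located minimum at ωB97M-V/def2-TZVP//B3LYP-D3(BJ)/def2-SVP in the gas phase.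

A standard state is the reference concentration of a dissolved species at which its free energy is quoted. On the molar standard state you read a 24.2 kcal/mol barrier in free energy (harmonic, 1 M) above the reactant at its lowest located minimum at ωB97M-V/def2-TZVP//B3LYP-D3(BJ)/def2-SVP in the gas phase, and beside it a 24.4 kcal/mol barrier in free energy (low modes after Grimme, 1 M) above the reactant at its lowest located minimum at ωB97M-V/def2-TZVP//B3LYP-D3(BJ)/def2-SVP in the gas phase.

From where do you count? So far every barrier has started from the reactant at its lowest located minimum. The minimum at the reactant end of the path is a starting point of its own, and from it you get a 25.4 kcal/mol barrier in electronic energy above the minimum at the reactant end of the path at ωB97M-V/def2-TZVP//B3LYP-D3(BJ)/def2-SVP in the gas phase.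

Where does the step lead? The calculation reports a reaction energy in electronic energy between the separate, relaxed molecules of the two sides at ωB97M-V/def2-TZVP//B3LYP-D3(BJ)/def2-SVP in the gas phase that comes to -53.4 kcal/mol. The blind forecast of -42.0 kcal/mol for the reaction energy in electronic energy between the separate, relaxed molecules of the two sides at ωB97M-V/def2-TZVP//B3LYP-D3(BJ)/def2-SVP in the gas phase was 11.4 kcal/mol too high. The path shows a reaction energy in electronic energy between the minima at the two ends of the path at ωB97M-V/def2-TZVP//B3LYP-D3(BJ)/def2-SVP in the gas phase that comes to -56.6 kcal/mol. It also shows a reaction energy in electronic energy between the minima at the two ends of the path at B3LYP-D3(BJ)/def2-SVP in the gas phase that comes to -48.3 kcal/mol.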